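The ring of atoms in which the bonds change can be read from the labels of the reaction as drawn: `C/[N+:9]([CH2-:5])=[CH:6]/C.CC(=O)O[CH:8]=[CH2:4]>>CC(=O)O[C@H:8]1[CH2:5][N:9](C)[C@H:6](C)[CH2:4]1`. As drawn, from left to right, this step is a 1,3-dipolar cycloaddition of an azomethine ylide to an alkene.

The left side holds two molecules. The azomethine ylide `[CH2-:5]/[N+:9](C)=[CH:6]\C` reacts through a chain of three atoms: C5, a methylene end with a formal negative charge; N9, with a formal positive charge and a methyl group; and C6, joined to N9 by a double bond and bearing a methyl group and one hydrogen. The alkene is vinyl acetate, `[CH2:4]=[CH:8]OC(C)=O`, with a double bond C4-C8: C4 is a terminal methylene, and C8 bears one hydrogen and the acetoxy group, attached through its oxygen. The right side holds one molecule, the pyrrolidine `CC(=O)O[C@@H:8]1[CH2:4][C@@H:6](C)[N:9](C)[CH2:5]1`. Two bonds form, C6-C4 and C5-C8, and these new bonds close a five-membered ring. No bond is drawn as broken: C6-N9 drops to a single bond and C4-C8 drops to a single bond, so each of these pairs of atoms stays joined. The formal charges on C5 and N9 are gone on the product side. C8 and C6 are drawn there as stereocentres.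

In this class two molecules become one; everything here is at B3LYP-D3(BJ)/def2-SVP in the gas phase, the geometries and harmonic frequencies too; for both reaction energies the reactant side's energy is taken off the product side's: a difference between the separate, relaxed molecules of the two sides. The correction of this step is +6.1 kcal/mol: its reaction energy is -68.0 kcal/mol in electronic energy and -61.9 kcal/mol with zero-point energy. Every vibration keeps some energy even at absolute zero, its zero-point energy; where two molecules join, part of their translation and rotation turns into new vibrations, which add to the product side's zero-point energy. Over 22,029 computed steps of every class in which two molecules become one (up to 28 non-hydrogen atoms), the median correction is +4.5 kcal/mol, four in five from +3.4 kcal/mol to +5.6 kcal/mol; without a class to go by, the estimate is the electronic reaction energy plus 4.5 kcal/mol, give or take 1.1 kcal/mol. That count is mostly of cycloadditions, though, and a whole class of any kind can lie outside its margin. +5.2 kcal/mol is the median correction of 449 counted steps of this one class; four in five of them lie from +4.6 kcal/mol to +6.3 kcal/mol; this step's own correction lies inside that range. To estimate the reaction energy with zero-point energy of a further step of this class, add 5.2 kcal/mol to its electronic reaction energy and allow 1.1 kcal/mol (how far that range reaches from its median); both margins are on the correction between the two kinds of energy, neither on the level's own error. Here the rule by the count of molecules yields -63.5 kcal/mol and the calculation -61.9 kcal/mol: a gap of 1.6 kcal/mol, outside that rule's margin of 1.1 kcal/mol. The class's rule on this step: -68.0 kcal/mol plus 5.2 kcal/mol gives -62.8 kcal/mol, 0.9 kcal/mol from the computed -61.9 kcal/mol, inside the class's margin of 1.1 kcal/mol; on this step the class's rule is the closer of the two.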